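I begin with what the forecaster could see. It had the two reactants, `C[C:9](N)=[O:4]` and `C[CH2:6][N:1](N)N`, and the product, `C[C:9](N)([O:4][CH2:6]C)[N:1](N)N`. It had the list of bonds that change. It had no length, no bond order and no energy of the calculation. I want to keep that line clean.

I read the structures myself. In the amide, C9 carries a methyl group, an amino group and a double bond to O4. In the other reactant, N1 carries the ethyl group through C6, and it carries two amino groups. In the product, C9 has four single bonds. One goes to O4, one to N1. O4 is bonded to C6 of the ethyl group. So I can write the changes down. N1-C9 forms. C6-O4 forms. C6-N1 breaks. C9-O4 drops to a single bond. The four reacting atoms are C9, O4, C6 and N1, and they close a ring of four atoms at the transition state.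

Now the forecast. The forecaster reasoned that the amino group on C9 pushes electron density into the carbonyl group. It thought that this would make O4 a better nucleophile toward C6, and that it would make C9 a poorer electrophile toward N1. It expected these two effects to cancel in part. The forecaster argued that the two amino groups on N1 would raise its nucleophilicity somewhat, and that they would also let it serve as a reasonable leaving group from C6. The help from the substituents should therefore be limited, in the forecaster's view. The forecaster pictured C6 as needing attack from the back, while the small ring would force the nucleophile to come in at a sharp angle. The barrier should therefore exceed that of an open bimolecular substitution. On the energy balance, the forecaster reasoned that a carbonyl pi bond and a carbon-nitrogen single bond would be traded for a carbon-oxygen single bond and a new carbon-nitrogen single bond. It expected the two sides to lie close in energy, so the transition state should be central. The breaking bond at C6 was expected to be stretched beyond its normal length, and the forming bond from N1 to C9 was expected to be long still.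

That is the whole forecast. I turn to the calculation.

The RGD1 data set gives the saddle point and the energies: electronic energies at B3LYP-D3/TZVP in the gas phase, each side as the set optimised it, each molecule on its own. Ours, on the set's geometries, are the bond orders (Wiberg, IAO basis) and the IAO charges, at B3LYP-D3(BJ)/def2-SVP. The set assigned the saddle point to this reaction with a trained classifier, and it reports no path followed from it at a DFT level.

I take the geometry of the ring before anything else. The bond that forms at the carbonyl carbon comes out with an N1-C9 distance of 1.61 Å at the transition state. On that length: the forecast of 1.85 Å for N1-C9 was 0.24 Å too long. Next I look at the bond that breaks at the ethyl carbon. The optimised saddle point has a C6-N1 distance of 2.19 Å. The forecast of 2.05 Å for C6-N1 was 0.14 Å too short, which counts as a hit. The other bond to the ethyl carbon completes the ring, and the structure shows a C6-O4 distance of 2.15 Å.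

Lengths are one measure. Bond orders are the other, and I go through them bond by bond. For the new bond to nitrogen, N1-C9 has made 78% of its change in bond order. For the breaking bond, C6-N1 has made 61% of its change in bond order. For the new bond to oxygen, C6-O4 has made 40% of its change in bond order. I also note the carbonyl bond itself, C9-O4 with a bond order of 1.18. Two pairs can be set side by side: at the transition state, N1-C9 is further along than C6-O4, and at the transition state, C6-O4 is less advanced than C6-N1. I want one figure for the three bonds, and on average the three forming and breaking bonds stand at 60% of their change in bond order at the transition state. Where the saddle point stands between the two sides is the next question: the blind forecast that the transition state would be central holds: this is a central transition state.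

Now the energies. For the balance between the two sides, the data set has a 13.0 kcal/mol reaction energy. At this level, the product lies further above the separate reactants than the forecaster expected when it put the two sides close in energy. The way back from the product costs a 59.5 kcal/mol reverse barrier above the product. The forward climb is what I kept for the end, and it comes out as a barrier of 72.5 kcal/mol above the separate reactants. As to its height, the blind forecast of 48.0 kcal/mol for the barrier was 24.5 kcal/mol too low.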